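Start with what sits around the reacting atoms. In `Br[C:3]#[N+:2][O-:5]` the carbon C3 carries a bromine and is joined to N2, which bears a formal positive charge; O5, at the other end, bears the negative one. In `CO[C:8]1=[CH:6]CCC1=O` the double bond C8-C6 lies inside a five-membered ring. C8 carries a methoxy group and sits next to the ring ketone, while C6 has one hydrogen and a methylene neighbour.

The product `CO[C@:8]12C(=O)CC[C@H:6]1[O:5][N:2]=[C:3]2Br` tells what has to happen. C3-C8 forms and O5-C6 forms. C8-C6 drops to a single bond, and the drawn triple bond between C3 and N2 ends as a double bond. Bromine stays on C3, the methoxy group stays on C8, and the new ring shares the C8-C6 edge with the carbocycle. At the saddle point the reacting atoms form a ring of five atoms.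

The saddle point and the minima on both sides were optimised at B3LYP-D3(BJ)/def2-SVP; every other level named below is a single point on those geometries. How high is the barrier, and how does its value differ from one level to another? One convention comes ahead of any energy: barriers are counted from the separated molecules; unless something else is named they are given in electronic energy, in the gas phase, at B3LYP-D3(BJ)/def2-SVP.

The shifts come ahead of the barriers, starting with the level closest in name. Going from B3LYP-D3(BJ)/def2-SVP to B3LYP/def2-SVP//B3LYP-D3(BJ)/def2-SVP, in electronic energy in the gas phase, raises the barrier, counted from the separated molecules, by 9.4 kcal/mol. Next in line is a different name with a basis set of its own: going from B3LYP-D3(BJ)/def2-SVP to M06-2X/6-31G(d)//B3LYP-D3(BJ)/def2-SVP, in electronic energy in the gas phase, raises the barrier, counted from the separated molecules, by 3.6 kcal/mol. For its partner with the triple-zeta basis, going from B3LYP-D3(BJ)/def2-SVP to M06-2X/def2-TZVP//B3LYP-D3(BJ)/def2-SVP, in electronic energy in the gas phase, raises the barrier, counted from the separated molecules, by 8.8 kcal/mol. Turning to the fourth alternative, going from B3LYP-D3(BJ)/def2-SVP to PBE0-D3(BJ)/def2-TZVP//B3LYP-D3(BJ)/def2-SVP, in electronic energy in the gas phase, raises the barrier, counted from the separated molecules, by 3.2 kcal/mol. For the remaining one, going from B3LYP-D3(BJ)/def2-SVP to ωB97X-D/def2-SVP//B3LYP-D3(BJ)/def2-SVP, in electronic energy in the gas phase, raises the barrier, counted from the separated molecules, by 5.4 kcal/mol.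

Now the heights themselves: the barrier in electronic energy above the separated molecules in the gas phase, always with the saddle point and the minima on both sides as optimised at B3LYP-D3(BJ)/def2-SVP, comes to 7.0 kcal/mol at B3LYP-D3(BJ)/def2-SVP, 16.4 kcal/mol at B3LYP/def2-SVP, 10.6 kcal/mol at M06-2X/6-31G(d), 15.8 kcal/mol at M06-2X/def2-TZVP, 10.2 kcal/mol at PBE0-D3(BJ)/def2-TZVP and 12.4 kcal/mol at ωB97X-D/def2-SVP.

What does the ring closure give back? At the geometry's own level the calculation finds a -40.7 kcal/mol reaction energy in electronic energy between the separate, relaxed molecules of the two sides at B3LYP-D3(BJ)/def2-SVP in the gas phase. The single point next in order has a -31.6 kcal/mol reaction energy in electronic energy between the separate, relaxed molecules of the two sides at B3LYP/def2-SVP//B3LYP-D3(BJ)/def2-SVP in the gas phase. Then comes a -52.2 kcal/mol reaction energy in electronic energy between the separate, relaxed molecules of the two sides at M06-2X/6-31G(d)//B3LYP-D3(BJ)/def2-SVP in the gas phase. Its triple-zeta partner yields a -43.5 kcal/mol reaction energy in electronic energy between the separate, relaxed molecules of the two sides at M06-2X/def2-TZVP//B3LYP-D3(BJ)/def2-SVP in the gas phase. The fourth alternative returns a -43.3 kcal/mol reaction energy in electronic energy between the separate, relaxed molecules of the two sides at PBE0-D3(BJ)/def2-TZVP//B3LYP-D3(BJ)/def2-SVP in the gas phase. The remaining single point comes out with a -46.0 kcal/mol reaction energy in electronic energy between the separate, relaxed molecules of the two sides at ωB97X-D/def2-SVP//B3LYP-D3(BJ)/def2-SVP in the gas phase.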